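Which bonds change in the reaction `O=C(c1ccc([C:8]#[N+:5][S-:3])cc1)C(F)(F)F.Cl[C:4]#[CH:9]>>O=C(c1ccc(-[c:8]2[n:5][s:3][cH:9][c:4]2Cl)cc1)C(F)(F)F`, and how high is the barrier of this step?

C8-C4 and S3-C9 are the two bonds to be made, and the reaction breaks none outright. C8-N5 and C4-C9 remain as connections, and each is drawn as a triple bond on the left of the arrow and as a ring bond on the right.

The structures show how this comes about. One reactant, `O=C(c1ccc([C:8]#[N+:5][S-:3])cc1)C(F)(F)F`, is a nitrile sulfide: a chain of three atoms, C8, N5 and S3, with C8 triply bonded to N5 and N5 singly bonded to S3. N5 bears a formal positive charge and S3 a formal negative charge. C8 also carries a benzene ring, and at the para position of that ring stands a trifluoroacetyl group. None of the atoms of this group is labelled, and it is drawn alike on both sides of the arrow. The other reactant, `[CH:9]#[C:4]Cl`, is chloroacetylene, with chlorine on C4 and hydrogen on C9. The two ends of the chain, C8 and S3, each take one alkyne carbon: C8 bonds to C4 and S3 bonds to C9.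

The product `O=C(c1ccc(-[c:8]2[n:5][s:3][cH:9][c:4]2Cl)cc1)C(F)(F)F` is an isothiazole, a five-membered ring of one nitrogen, one sulfur and three carbons. Going round it, the ring reads C8, N5, S3, C9, C4 and back to C8. The benzene ring stands on C8, the chlorine on the neighbouring C4, and the hydrogen on C9, which is bonded to S3. All four bond changes belong to one step with one saddle point, and the height of that saddle point is the remaining question.

Energies are electronic, at B3LYP-D3(BJ)/def2-SVP; the barrier is counted from the complex of the two partners; each number in a solvent rests on single points at the gas-phase geometries and is set against the gas phase; 0.5 kcal/mol or less counts as about the same. The calculation gives this step a barrier of 15.6 kcal/mol in the gas phase. In acetonitrile the conductor-like model raises the barrier by 1.0 kcal/mol and SMD raises it by 0.7 kcal/mol. In toluene the conductor-like model raises the barrier by 0.5 kcal/mol and SMD raises it by 0.4 kcal/mol: both count as about the same as in the gas phase. In the conductor-like model the barrier comes out about the same in acetonitrile and in toluene: 0.5 kcal/mol apart. Charges are IAO charges. The labelled atoms are, as drawn, C8, N5 and S3 of the nitrile sulfide and C4 and C9 of chloroacetylene: C8-C4 and S3-C9 form, and the triple bonds C8-N5 and C4-C9 become ring bonds. The labelled atoms bear about as much charge, whatever its sign, at the transition state as at the reactant end of the path. Of every 100 steps computed alike whose labelled atoms bear about as much charge, signs aside, at the transition state, acetonitrile in the conductor-like model lowers the barrier in 46, leaves it about the same in 36 and raises it in 18: this step is one of the 18 with the higher barrier; in SMD acetonitrile raises this step's barrier.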